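`O=C1CC[N+:9](=[CH2:1])[N-:5]1.CC(C)O[CH:6]=[CH2:4]>>CC(C)O[C@H:6]1[CH2:1][N:9]2CCC(=O)[N:5]2[CH2:4]1`

`O=C1CC[N+:9](=[CH2:1])[N-:5]1.CN(C)C(=O)[CH:6]=[CH2:4]>>CN(C)C(=O)[C@@H:6]1[CH2:1][N:9]2CCC(=O)[N:5]2[CH2:4]1`

Each of the two reactions drawn here, read from left to right, is a 1,3-dipolar cycloaddition of an azomethine imine to an alkene.

The single change between the two structures is the group on C6 of the alkene: the isopropoxy member carries an isopropoxy group there, bound through its oxygen, and the dimethylcarbamoyl member carries a dimethylcarbamoyl group, bound through its carbonyl carbon. The dipole is the same molecule in both members: a five-membered ring of N9, N5, two methylene carbons and a carbonyl carbon. N5 is joined to the carbonyl carbon and bears the formal negative charge; N9 bears the formal positive charge and a double bond to the exocyclic methylene carbon C1. In each alkene, C4 is the unsubstituted methylene end and C6 the other end. Two bonds form, C1-C6 and N5-C4, and no bond breaks. C1-N9 drops to a single bond, and C6-C4 drops to a single bond. The changed group sits directly on C6, an atom that gains a bond. Each product is a neutral bicycle: two five-membered rings share N5 and N9, the original ring keeps its carbonyl group, and the new ring runs through N9, C1, C6, C4 and N5. The group on C6 stays in place on this new ring.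

Each structure is optimised at B3LYP-D3(BJ)/def2-SVP, and the harmonic frequencies are computed on it at the same level; no lower barrier is named where the two lie within 1.0 kcal/mol; both members' barriers are counted from the separated molecules; the level and the medium stay the same throughout: B3LYP-D3(BJ)/def2-SVP, in the gas phase; the zero-point-corrected energy is the electronic energy plus the zero-point energy of the harmonic vibrations. Each member's transition state is the exo one; the endo paths are not compared here.

In electronic energy, the isopropoxy member has a barrier of 11.0 kcal/mol and the dimethylcarbamoyl member one of 3.5 kcal/mol: the two lie 7.5 kcal/mol apart, and the dimethylcarbamoyl member has the lower barrier.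

For the isopropoxy member the barrier in the zero-point-corrected energy is 12.6 kcal/mol, for the dimethylcarbamoyl member it is 5.7 kcal/mol: the two lie 6.9 kcal/mol apart, and the dimethylcarbamoyl member has the lower barrier.

Going from electronic energy to the zero-point-corrected energy, the barrier of the isopropoxy member moves by +1.6 kcal/mol, that of the dimethylcarbamoyl member by +2.2 kcal/mol; taken as the dimethylcarbamoyl member's barrier less the isopropoxy member's, the gap is -7.5 kcal/mol in electronic energy and -6.9 kcal/mol in the zero-point-corrected energy, a move of 0.6 kcal/mol.

Across 105 counted pairs of 134 reactions in this class, the median size of a barrier's move is 1.6 kcal/mol, that of a gap's move 0.2 kcal/mol; 0.5 kcal/mol or less is the move of eight gaps in ten; the order that is called in electronic energy, in 79 pairs, stands in the zero-point-corrected energy in 79, is turned round in none and is too close to call in none; the class's count takes in this pair too.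

When a further pair of the class is taken up, the gap in electronic energy stands for the gap in the zero-point-corrected energy, give or take 0.5 kcal/mol in eight cases of ten; a single barrier is another matter: its median move, 1.6 kcal/mol, is at least twice the gap's, 0.2 kcal/mol; the 0.5 kcal/mol comes from the spread of the gaps' moves and says nothing of the error of the harmonic treatment.

Worked on this pair: a move of 0.6 kcal/mol, beyond the allowance of 0.5 kcal/mol; and the order stands: the lower barrier is the dimethylcarbamoyl member's in electronic energy and in the zero-point-corrected energy.

How often such an estimate holds was counted on some computed cases of the class; for further cases it may hold less often.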